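The propyl member: `CCC[C:5]1=[C:1](C)[CH2:9][S:8](=O)(=O)[CH2:4]1>>CCC[C:5]([C:1](C)=[CH2:9])=[CH2:4].O=[S:8]=O`. The methoxycarbonyl member: `COC(=O)[C:5]1=[C:1](C)[CH2:9][S:8](=O)(=O)[CH2:4]1>>COC(=O)[C:5]([C:1](C)=[CH2:9])=[CH2:4].O=[S:8]=O`. Each of the two reactions drawn here, read from left to right, is a cheletropic loss of sulfur dioxide from a 3-sulfolene to a diene.

Same in both: a five-membered ring of C5, C1, C9, S8 and C4, with a double bond between C5 and C1, a methyl group on C1 and two oxygens on the sulfur S8. C9 and C4 are ring methylene carbons, each bonded to S8. The bond changes are shared as well. C9-S8 breaks and C4-S8 breaks, so the ring opens and the sulfur leaves with its two oxygens. No new bond joins atoms that were apart. C9-C1 rises to a double bond, C5-C4 rises to a double bond, and C1-C5 drops to a single bond.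

The one change is the group on C5: a propyl chain in the propyl member, a methoxycarbonyl group, attached through its carbonyl carbon, in the methoxycarbonyl member. So the group sits directly on a reacting atom. Both ring bonds of C5 change order, and C5 stands one bond from C4, which loses its bond to S8. The bond from C5 to the group stays intact. Products: sulfur dioxide in both, plus an open-chain diene with the methyl group on C1 and the member's group on C5.

At 1.0 kcal/mol or less a gap counts as too close to call; for either member a barrier is the height above the reactant at its lowest located minimum; the numbers compared are barriers at B3LYP-D3(BJ)/def2-SVP in the gas phase; the geometries come from B3LYP-D3(BJ)/def2-SVP for both kinds of energy, the harmonic frequencies from the same level; a free energy here means 298.15 K and an ideal gas at 1 atm for every molecule. In electronic energy the barrier is 22.1 kcal/mol for the propyl member and 22.4 kcal/mol for the methoxycarbonyl member: the two lie 0.3 kcal/mol apart, too close to call. The propyl member comes to a barrier of 18.2 kcal/mol in free energy, the methoxycarbonyl member to one of 19.6 kcal/mol; between the two lies a gap of 1.4 kcal/mol, the propyl member being the lower. Going from electronic energy to free energy, the barrier of the propyl member moves by -3.9 kcal/mol, that of the methoxycarbonyl member by -2.8 kcal/mol; the gap, the methoxycarbonyl member's barrier less the propyl member's, goes from +0.3 kcal/mol to +1.4 kcal/mol: a move of 1.1 kcal/mol. Among 397 counted pairs that 293 reactions of the class form, a barrier's move has a median size of 2.5 kcal/mol, a gap's move one of 0.4 kcal/mol, and eight of ten gaps move by no more than 1.2 kcal/mol; of the 225 pairs whose gap is called in electronic energy, the order is kept in free energy by 179, turned round by none and too close to call for 46; this pair is one of those counted. For a further pair of this class, the gap in free energy is estimated as the gap in electronic energy, plus or minus 1.2 kcal/mol in eight cases of ten; the barriers themselves move at least twice as far: 2.5 kcal/mol in the median against 0.4 kcal/mol; how true the harmonic treatment is lies outside these numbers. For this pair the gap's move is 1.1 kcal/mol: within the 1.2 kcal/mol of eight in ten; in electronic energy the two are too close to call; in free energy the propyl member has the lower barrier.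

How often such an estimate holds was counted on some computed cases of the class; for further cases it may hold less often.

The electronic barriers are better taken from ωB97M-V/def2-TZVP, which on the same geometries gives 35.5 kcal/mol for the propyl member and 36.1 kcal/mol for the methoxycarbonyl member.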